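`N[C:2](=[O:1])[N:6]1N=[CH:9]1`

Two bonds carry the step as drawn: C9-O1 forms and C9-N6 breaks. The reactant `N[C:2](=[O:1])[N:6]1N=[CH:9]1` holds C9 in a three-membered ring with N6 and a second nitrogen, and N6 also bears the carbonyl carbon C2, whose oxygen is O1. The product `N[c:2]1[o:1][cH:9]n[n:6]1` is a five-membered ring in which C9 stands between O1 and that second nitrogen.

What happens to C9 along the way? It leaves N6 and ends on O1, while C2 keeps both of its partners. In the drawn structures C2-O1 drops to a single bond and C2-N6 rises to a double bond. At the saddle point the reacting atoms O1, C2, N6 and C9 form a ring of four atoms.

Where do the geometries come from? The saddle point and the minima on both sides of it were optimised at B3LYP-D3(BJ)/def2-SVP in the gas phase. Every other level named below is a single point on those structures.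

What remains open is a matter of energy. How high is the climb to this saddle point, and how does the number move when the level changes? A convention is needed before any value appears: what follows is electronic energy at B3LYP-D3(BJ)/def2-SVP in the gas phase wherever nothing else is named, with each barrier counted from the minimum at the reactant end of the path.

What does the dispersion term do to the climb? The calculation gives a direct reply: at B3LYP-D3(BJ)/def2-SVP, in electronic energy, the D3(BJ) dispersion term moves the barrier, counted from the minimum at the reactant end of the path, by 0.1 kcal/mol, which counts as about the same.

What does the step to another functional with another basis set do? Here the calculation finds that, set against B3LYP-D3(BJ)/def2-SVP, M06-2X/def2-TZVP//B3LYP-D3(BJ)/def2-SVP raises the barrier, counted from the minimum at the reactant end of the path, by 1.2 kcal/mol, both in electronic energy in the gas phase.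

Now the barriers themselves, level after level. According to the calculations, the barrier in electronic energy above the minimum at the reactant end of the path in the gas phase, always with the saddle point and the minima on both sides as optimised at B3LYP-D3(BJ)/def2-SVP, comes to 35.7 kcal/mol at B3LYP-D3(BJ)/def2-SVP, 35.8 kcal/mol at B3LYP/def2-SVP, 36.8 kcal/mol at M06-2X/def2-TZVP and 34.7 kcal/mol at ωB97M-V/def2-TZVP.

How do the two ends of the path compare in energy? At the geometry's own level the calculation gives a reaction energy of -42.0 kcal/mol in electronic energy between the minima at the two ends of the path at B3LYP-D3(BJ)/def2-SVP in the gas phase. With the dispersion term left out it gives a reaction energy of -42.1 kcal/mol in electronic energy between the minima at the two ends of the path at B3LYP/def2-SVP//B3LYP-D3(BJ)/def2-SVP in the gas phase. The next level yields a reaction energy of -42.0 kcal/mol in electronic energy between the minima at the two ends of the path at M06-2X/def2-TZVP//B3LYP-D3(BJ)/def2-SVP in the gas phase. The remaining level yields a reaction energy of -41.5 kcal/mol in electronic energy between the minima at the two ends of the path at ωB97M-V/def2-TZVP//B3LYP-D3(BJ)/def2-SVP in the gas phase.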